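`CC[C:4]#[N+:7][O-:2].COB(OC)[C:9]#[CH:1]>>CC[c:4]1[n:7][o:2][c:9](B(OC)OC)[cH:1]1`

`CC[C:4]#[N+:7][O-:2].COC[C:9]#[CH:1]>>CC[c:4]1[n:7][o:2][c:9](COC)[cH:1]1`

The two reactions drawn here belong to one class: read from left to right, each is a 1,3-dipolar cycloaddition of a nitrile oxide to an alkyne.

The one change between the two structures is the group on C9 of the alkyne: the dimethoxyboryl member has a boron atom there, carrying two methoxy groups, and the methoxymethyl member has a methylene carbon, carrying one methoxy group. The other molecule in both members is the nitrile oxide with an ethyl group on C4. In this molecule C4 is triply bonded to N7, which bears the formal positive charge, and N7 is singly bonded to O2, which bears the formal negative charge. The alkyne is terminal: C1 carries a hydrogen atom and is triply bonded to C9. In both members C4-C1 forms and O2-C9 forms, and no bond breaks as drawn. The changed group stands directly on a reacting atom, C9, the carbon that takes the new bond to O2. Each product is an isoxazole, a neutral five-membered ring that runs through C4, N7, O2, C9 and C1, with the ethyl group on C4, the hydrogen atom on C1 and the changed group on C9.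

At 1.0 kcal/mol or less a gap counts as too close to call; the level B3LYP-D3(BJ)/def2-SVP and the gas phase apply to every barrier here; one set of geometries, from B3LYP-D3(BJ)/def2-SVP, serves both kinds of energy, and the harmonic frequencies come from there too; either member's barrier starts from the separated molecules; a free energy here means 298.15 K and an ideal gas at 1 atm for every molecule; at the saddle point the two molecules move as one: of two molecules' translation and rotation only one molecule's is left, and the free energy counts that loss where the electronic energy does not.

The dimethoxyboryl member's barrier stands at 5.9 kcal/mol and the methoxymethyl member's at 8.7 kcal/mol in electronic energy; the gap is 2.8 kcal/mol, and the lower barrier is the dimethoxyboryl member's.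

The barriers in free energy are 18.3 kcal/mol for the dimethoxyboryl member and 20.9 kcal/mol for the methoxymethyl member; the dimethoxyboryl member's is the lower by 2.6 kcal/mol.

With the change of the kind of energy the dimethoxyboryl member's barrier moves by +12.4 kcal/mol and the methoxymethyl member's by +12.2 kcal/mol: the gap (the methoxymethyl member's barrier less the dimethoxyboryl member's) goes from +2.8 kcal/mol to +2.6 kcal/mol and so moves by 0.2 kcal/mol.

With 182 pairs of 139 reactions of this class counted, the sizes of the moves have these medians: 12.2 kcal/mol for a barrier, 0.6 kcal/mol for a gap; for eight of ten gaps the move is 1.2 kcal/mol or less; where the gap is called in electronic energy, in 99 pairs, the order holds in free energy in 81, turns in 1 and is too close to call in 17; the count takes in this pair too.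

For a further pair of this class, the gap in electronic energy stands for the gap in free energy, give or take 1.2 kcal/mol in eight cases of ten; a single barrier is another matter: its median move, 12.2 kcal/mol, is at least twice the gap's, 0.6 kcal/mol; these numbers leave aside how near the harmonic treatment comes to the truth.

This pair's gap moves by 0.2 kcal/mol, within the allowance of 1.2 kcal/mol; and the order stands: the lower barrier is the dimethoxyboryl member's in electronic energy and in free energy.

How often such an estimate holds was counted on some computed cases of the class; for further cases it may hold less often.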